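Start with what sits on the reacting atoms in `[F:1][C:3][F:6].CC(C)(C)[C:2]#[C:5]c1ccccc1>>CC(C)(C)[C:2]1=[C:5](c2ccccc2)[C@@:3]1([F:1])[F:6]`: C2 bears a tert-butyl group, C5 bears a phenyl ring, and C3 bears the two fluorine atoms F1 and F6. As drawn, from left to right, this step is an addition of a singlet carbene to an alkyne (a cyclopropene forms).

Left side, two molecules. One is difluorocarbene, `[F:1][C:3][F:6]`: a single carbon, C3, bonded to F1 and F6 and to nothing else, which makes two bonds at that carbon, and it has no formal charge. The other is the alkyne `CC(C)(C)[C:2]#[C:5]c1ccccc1`, an internal one: its triple bond joins C2 and C5, and neither of those carbons has a hydrogen. The tert-butyl group is attached to C2 through its central carbon, which holds three methyl groups. C5 is bonded directly to a ring carbon of the phenyl ring, a six-membered ring.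

Right side, one molecule, `CC(C)(C)[C:2]1=[C:5](c2ccccc2)[C:3]1([F:1])[F:6]`, a cyclopropene: a three-membered ring of C2, C5 and C3. Two bonds are new on this side, C3-C2 and C3-C5, and the carbene carbon is an end of each. No bond is gone. C2-C5 is drawn as a triple bond on the left and as a double bond on the right, where it is the one double bond of the three-membered ring. C3 has four bonds in the product, to F1, F6, C2 and C5, and both of its fluorine atoms are on the ring carbon opposite that double bond.

The energies are electronic, in the gas phase; each reaction energy is taken between the separate, relaxed molecules of the two sides; the geometries come from B3LYP-D3(BJ)/def2-SVP and stay the same at both levels. The reaction energy of this step is -53.8 kcal/mol at B3LYP/def2-SVP, -59.0 kcal/mol at B3LYP-D3(BJ)/def2-SVP, a shift of -5.2 kcal/mol. Over 239 counted steps of this class, the shift has a median of -4.7 kcal/mol, eight of ten from -7.8 kcal/mol to -3.3 kcal/mol; among those counted, this step lies inside that span. As to a further step of the class, the reaction energy at B3LYP-D3(BJ)/def2-SVP is estimated as the one at B3LYP/def2-SVP less 4.7 kcal/mol, allowing 3.1 kcal/mol, that span's farthest reach from its median; that margin is on the change of level alone. This step by the rule: -53.8 kcal/mol less 4.7 kcal/mol comes to -58.5 kcal/mol; at B3LYP-D3(BJ)/def2-SVP the calculation gives -59.0 kcal/mol, a gap of 0.5 kcal/mol, inside the margin. This step's reaction energy is better taken from ωB97M-V/def2-TZVP, which on the same geometries gives -52.7 kcal/mol.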